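The bonds to make can be read straight off `CC(=O)[C:3]#[N+:8][O-:7].c1ccc([C:4]#[CH:2])nc1>>CC(=O)[c:3]1[n:8][o:7][cH:2][c:4]1-c1ccccn1`: C3-C4 forms, and O7-C2 forms. As drawn, from left to right, this step is a 1,3-dipolar cycloaddition of a nitrile oxide to an alkyne.

The nitrile oxide is `CC(=O)[C:3]#[N+:8][O-:7]`, a chain of three atoms: C3 is triple-bonded to N8, N8 bears the formal plus charge, and O7, single-bonded to N8, bears the formal minus charge. C3 carries an acetyl group, whose carbonyl carbon is bonded directly to C3, and it has no hydrogen. The alkyne is `[CH:2]#[C:4]c1ccccn1`, with its triple bond at the end of the molecule: C2 is the end carbon and bears one hydrogen, while C4 is the inner carbon and bears a pyridine ring, attached through the ring carbon next to the ring nitrogen. That ring nitrogen is not one of the reacting atoms.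

C3, the carbon end of the nitrile oxide, joins C4, the alkyne carbon with the pyridine ring. O7, the oxygen end, joins C2, the alkyne carbon with the hydrogen. C3-N8 and C4-C2 are both drawn triple on the left, and on the right each is a bond of the new ring. N8-O7 still links the same two atoms in that ring. At the saddle point the reacting atoms form a ring of five atoms.

The product, `CC(=O)[c:3]1[n:8][o:7][cH:2][c:4]1-c1ccccn1`, has a new isoxazole ring and no formal charges: the acetyl group stays on C3, the pyridine ring on C4, and the one hydrogen on C2.

The geometries come from B3LYP-D3(BJ)/def2-SVP; the barriers, electronic energies in the gas phase, count from the separated molecules. -7.7 kcal/mol: by so much this step's barrier moves from B3LYP/def2-SVP, 16.3 kcal/mol, to B3LYP-D3(BJ)/def2-SVP, 8.6 kcal/mol. Over 107 steps of the class, computed alike, that change has a median of -6.7 kcal/mol; its middle eight tenths run from -8.5 kcal/mol to -5.2 kcal/mol: this step lies inside that span. Add the class's median to a barrier at B3LYP/def2-SVP: in eight of ten or more of these steps the sum lay within 1.8 kcal/mol of the barrier at B3LYP-D3(BJ)/def2-SVP; on a next step of the class allow for as much. Held against this step: the sum, 9.6 kcal/mol, lies 1.0 kcal/mol from the barrier at B3LYP-D3(BJ)/def2-SVP, 8.6 kcal/mol: inside the allowance.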